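`CC[C:8](=[O:6])/[CH:7]=[C:3](/C)[O:4][C:5](=O)c1ccccc1F>>CC/[C:8]([O:6][C:5](=O)c1ccccc1F)=[CH:7]/[C:3](C)=[O:4]`

`CC[C:8](=[O:6])/[CH:7]=[C:3](/C)[O:4][C:5](=O)c1ccc(Cl)cc1>>CC/[C:8]([O:6][C:5](=O)c1ccc(Cl)cc1)=[CH:7]/[C:3](C)=[O:4]`

Each of the two reactions drawn here, read from left to right, is a 1,5-shift of an acyl group between the two oxygens of an enol ester of a 1,3-dicarbonyl compound.

One change between the two structures, and it is the aryl group on C5: 2-fluorophenyl in the 2-fluorophenyl member, 4-chlorophenyl in the 4-chlorophenyl member. C5 is itself a reacting atom, the acyl carbon at which one bond forms and one breaks, and the aryl ring is bonded directly to it. The halogens stand off the reacting atoms: the fluorine is on the ring carbon ortho to the one bonded to C5, the chlorine on the ring carbon para to it.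

Everything else is common to both drawings. The backbone runs O6, C8, C7, C3, O4. C8 is a ketone carbon carrying an ethyl group, with O6 as its carbonyl oxygen. C7 bears one hydrogen and is double-bonded to C3. C3 carries a methyl group and O4, and O4 is the ester oxygen attached to C5. The carbonyl oxygen on C5 stays untouched.

In both members, O6-C5 forms and O4-C5 breaks in the same step. Along the backbone, C8-C7 rises to a double bond, C3-O4 rises to a double bond, O6-C8 drops to a single bond and C7-C3 drops to a single bond.

Each product is an isomer of its reactant: an enol ester again, now with the acyl group on O6, the ethyl group on the enol carbon C8, and C3 as a methyl ketone carbon.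

Both members' barriers are counted from the reactant at its lowest located minimum; one set of geometries, from the gas phase, serves both media; no lower barrier is named where the two lie within 1.0 kcal/mol; every barrier below is an electronic energy at B3LYP-D3(BJ)/def2-SVP.

In the gas phase, the 2-fluorophenyl member has a barrier of 12.9 kcal/mol and the 4-chlorophenyl member one of 15.4 kcal/mol; between the two lies a gap of 2.5 kcal/mol, the 2-fluorophenyl member being the lower.

In a conductor-like polarizable continuum model of toluene the barrier is 12.9 kcal/mol for the 2-fluorophenyl member and 15.4 kcal/mol for the 4-chlorophenyl member: the two lie 2.5 kcal/mol apart, and the 2-fluorophenyl member has the lower barrier.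

The barriers move by 0.0 kcal/mol for the 2-fluorophenyl member and by 0.0 kcal/mol for the 4-chlorophenyl member between the gas phase and the conductor-like model of toluene; the gap, the 4-chlorophenyl member's barrier less the 2-fluorophenyl member's, stays at +2.5 kcal/mol: no move, to the tenth.

Taking the counted pairs of the class together, 311 pairs of 235 reactions, the sizes of the moves have these medians: 0.3 kcal/mol for a barrier, 0.2 kcal/mol for a gap; for eight of ten gaps the move is 0.5 kcal/mol or less; of the 175 pairs whose gap is called in the gas phase, the order is kept in the conductor-like model of toluene by 158, turned round by none and too close to call for 17; the count holds this pair too.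

Turning to a further pair of the class, the gap in the conductor-like model of toluene is estimated as the gap in the gas phase, plus or minus 0.5 kcal/mol in eight cases of ten; against a gap's 0.2 kcal/mol, a barrier's own median move is 0.3 kcal/mol: more, but not twice as much; the 0.5 kcal/mol comes from the spread of the gaps' moves and holds nothing of the error of the continuum model.

The gap of this pair moves by 0.0 kcal/mol, which lies within the 0.5 kcal/mol of eight in ten; the pair's order holds: the 2-fluorophenyl member has the lower barrier in the gas phase and in the conductor-like model of toluene.

How often such an estimate holds was counted on some computed cases of the class; for further cases it may hold less often.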